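`CC(=O)[N-:1]/[N+:4](C)=[N:2]/C(F)F.FC(F)(F)[C:5]#[CH:6]>>CC(=O)[N:1]1[N:4](C)[N:2](C(F)F)[CH:6]=[C:5]1C(F)(F)F`

`CC(=O)[N-:1]/[N+:4](C)=[N:2]/C(F)F.Br[C:5]#[CH:6]>>CC(=O)[N:1]1[N:4](C)[N:2](C(F)F)[CH:6]=[C:5]1Br`

The two reactions shown share their class: either one, taken from left to right as drawn, is a 1,3-dipolar cycloaddition of an azimine to an alkyne.

One group separates the two drawings: C5 of the alkyne carries a trifluoromethyl group in the trifluoromethyl member and a bromine atom in the bromo member. On the left-hand side of each reaction stand two separate molecules. One is the same azimine in both, a chain of three nitrogen atoms with N4 in the middle: N4 carries a methyl group and a formal positive charge, N1 carries an acetyl group and a formal negative charge, and N2 carries a difluoromethyl group and is double-bonded to N4. The other is the alkyne, with a triple bond between C5 and C6 and a hydrogen atom on C6. On the right-hand side of each stands one molecule, a ring of five atoms running N1, N4, N2, C6, C5 and back to N1. Two bonds form, N2-C6 and N1-C5. No pair of atoms bonded on the left-hand side is parted on the right-hand side. N2-N4 drops to a single bond, C6-C5 is a double bond in the ring, and the formal charges on N1 and N4 are gone. The changed group sits on an atom whose bonds change, on each side: on C5 of the alkyne at the left, and on C5 of the ring at the right, where the new bond N1-C5 and the double bond to C6 meet it.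

The four numbers rest on the structures optimised in the gas phase; one definition serves both members: right-hand side less left-hand side, taken between the separate, relaxed molecules of the two sides; lower means more negative or less positive, and a lower member is named only where the two differ by more than 1.0 kcal/mol; the level B3LYP-D3(BJ)/def2-SVP and electronic energy are common to the four reaction energies. In the gas phase, -72.5 kcal/mol is computed as the reaction energy of the trifluoromethyl member, -71.1 kcal/mol as that of the bromo member: the trifluoromethyl member is lower in reaction energy by 1.4 kcal/mol. The trifluoromethyl member has a reaction energy of -71.5 kcal/mol in a conductor-like polarizable continuum model of toluene, the bromo member one of -69.8 kcal/mol: the trifluoromethyl member is lower in reaction energy by 1.7 kcal/mol. On paper, the bromo member's reaction forwards and the trifluoromethyl member's backwards add up to an exchange, whose energy is the bromo member's reaction energy less the trifluoromethyl member's. The trifluoromethyl member's reaction energy shifts by +1.0 kcal/mol between the gas phase and the conductor-like model of toluene; the bromo member's shifts by +1.3 kcal/mol: the difference goes from +1.4 kcal/mol to +1.7 kcal/mol, a change of 0.3 kcal/mol. The count for this class covers 570 pairs built from 377 reactions: the median sizes are 3.7 kcal/mol for the shift of a reaction energy and 0.8 kcal/mol for the change of a difference; in eight pairs out of ten the change stays at 1.7 kcal/mol or less; 447 pairs can be ranked in the gas phase, and in the conductor-like model of toluene the ranking is unchanged in 423, reversed in none and lost, as too close, in 24; this pair was itself counted. For one more pair from the class, the difference in the conductor-like model of toluene can be put equal to the one in the gas phase, a rule that is off by 1.7 kcal/mol or less eight times out of ten; of the 447 ranked pairs the ranking survives in 423; the 0.8 kcal/mol of a difference compares with 3.7 kcal/mol for a reaction energy on its own: at least double; what is measured is the change of medium, not the error of the continuum model. For this pair the rule is off by 0.3 kcal/mol, a miss within the 1.7 kcal/mol that covers eight pairs in ten; in the gas phase as in the conductor-like model of toluene, the lower reaction energy belongs to the trifluoromethyl member.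

How often such an estimate holds was counted on some computed cases of the class; for further cases it may hold less often.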